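How high is the barrier of `N/C(=N\[H])c1ccc(cc1)N[C@H](c1cc(cc(c1)O[C@H]1COCC1)[C:4]#[CH:5])C(=O)O.C1CCCC(C1)[N:8]=[N+:2]=[N-:7]>>N/C(=N\[H])c1ccc(N[C@H](c2cc(O[C@@H]3CCOC3)cc(c2)-[c:4]2[n:7][n:2][n:8](C3CCCCC3)[cH:5]2)C(=O)O)cc1`, and how long are the forming bonds C5-N8 and C4-N7 in the transition state?

The forecaster's first thought was that this would be a thermal reaction with no metal, with both new bonds forming in a single step. The substrate carries its alkyne C4-C5 on a benzene ring through C4, and C5 bears the hydrogen. The same ring carries an ether oxygen meta to the alkyne. In the cyclohexyl azide, N8 bears the cyclohexyl group, N2 is the central nitrogen and N7 is the terminal one. The bonds C5-N8 and C4-N7 form. The product holds a new five-membered ring with three nitrogens.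

The forecaster expected the main cost to be the bending of azide and alkyne out of linearity and the loss of the cumulated pi bonding of the dipole. It reasoned that the aryl ring on C4 would lower the barrier slightly through conjugation. It judged that the ether oxygen would have only a small effect from its meta position. The forecaster thought that attractive contacts between the cyclohexyl group and the aryl ring should trim the barrier a little more. For the geometry, the forecaster reasoned that the aryl group could stabilise charge or spin building up at C4. It expected bonding at the terminal carbon C5 to be further along for that reason. It concluded that C5-N8 would be the shorter of the two forming bonds and that C4-N7 would be the longer.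

This is a cycloaddition of an azide to a terminal alkyne that gives the 1,4-triazole.

The source of the structures and energies is OrbMol v2 (a neural network potential). The potential was built to copy ωB97M-V/def2-TZVPD. A small network trained on like steps at the potential's target DFT level corrected geometries and energies alike.

The zero is the separate molecules, with gas-phase electronic energy.

The height of the climb comes out as a barrier of 20.1 kcal/mol. The blind forecast of 19.0 kcal/mol for the barrier lies 1.1 kcal/mol under the calculated value. For the whole step the calculation returns a reaction energy that comes to -75.1 kcal/mol, between the separate, relaxed molecules of the two sides. The path began from one starting conformer.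

Now the geometry of the saddle point. Bond orders (Wiberg) and charges are those of GFN2-xTB. The two new bonds appear as C5-N8 with a bond order of 0.26 in the transition structure and C4-N7 with a bond order of 0.26. The alkyne unit shows C5-C4 with a bond order of 2.53. In the azide unit stand N8-N2 with a bond order of 1.49 and N2-N7 with a bond order of 2.06.

What remains is the distances. At the terminal carbon, the optimised structure shows a C5-N8 separation of 2.13 Å in the transition structure. The forecast of 2.12 Å for C5-N8 is 0.01 Å shorter than the calculated value. At the aryl-bearing carbon, the computed geometry has C4-N7 at 2.15 Å at the saddle point. The forecast of 2.24 Å for C4-N7 is 0.09 Å longer than the calculated value.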